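Question: for the step `N#C[C:7]1=[CH:5]CC[CH:6]=[CH:4]1.O=[N+]([O-])[C:8]#[C:9]C(F)(F)F>>N#C[C:7]1=[CH:4][C@H:6]2CC[C@@H:5]1[C:8]([N+](=O)[O-])=[C:9]2C(F)(F)F`, how high is the barrier, and how far does that number differ from one level of theory to another?

At the saddle point the reacting atoms form a ring of six atoms, C5, C7, C4, C6, C9 and C8, and the bonds change within this ring. The saddle point and the minima on both sides were optimised at B3LYP-D3(BJ)/def2-SVP. The levels M06-2X/def2-TZVP and ωB97M-V/def2-TZVP are single points on those geometries.

In the diene `N#C[C:7]1=[CH:5]CC[CH:6]=[CH:4]1`, C7 carries the cyano group and is bonded to both C5 and C4. C5-C7 and C4-C6 are drawn as double bonds, and two methylene groups link C5 to C6. In the dienophile `O=[N+]([O-])[C:8]#[C:9]C(F)(F)F`, C8 carries the nitro group and C9 the trifluoromethyl group. Reading across to the product `N#C[C:7]1=[CH:4][C@H:6]2CC[C@@H:5]1[C:8]([N+](=O)[O-])=[C:9]2C(F)(F)F`, two bonds form, C5-C8 and C6-C9. C5-C7 and C4-C6 each drop to a single bond, and C7-C4 rises to a double bond. C8-C9 is drawn as a triple bond in the reactant and as a double bond in the product.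

As drawn, from left to right, this step is a Diels-Alder reaction with an alkyne as the dienophile.

What happens to the barrier on these same geometries when the level is changed, and in which direction does each shift go? What follows is electronic energy at B3LYP-D3(BJ)/def2-SVP in the gas phase, with each barrier counted from the separated molecules, wherever nothing else is named. Taking the single points in the order of their names, with B3LYP-D3(BJ)/def2-SVP as the reference, M06-2X/def2-TZVP//B3LYP-D3(BJ)/def2-SVP gives a barrier, counted from the separated molecules, that is 6.8 kcal/mol higher, in electronic energy in the gas phase. For the remaining level, with B3LYP-D3(BJ)/def2-SVP as the reference, ωB97M-V/def2-TZVP//B3LYP-D3(BJ)/def2-SVP gives a barrier, counted from the separated molecules, that is 6.8 kcal/mol higher, in electronic energy in the gas phase.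

What, then, are the barriers themselves? One set of structures, the saddle point and the minima on both sides as optimised at B3LYP-D3(BJ)/def2-SVP, gives a barrier in electronic energy above the separated molecules in the gas phase of 2.7 kcal/mol at B3LYP-D3(BJ)/def2-SVP, 9.5 kcal/mol at M06-2X/def2-TZVP and 9.5 kcal/mol at ωB97M-V/def2-TZVP.

What separates the two sides of the step in energy? At the geometry's own level, the step has a -74.0 kcal/mol reaction energy at B3LYP-D3(BJ)/def2-SVP in the gas phase, in electronic energy, between the separate, relaxed molecules of the two sides. The next single point brings a -70.1 kcal/mol reaction energy at M06-2X/def2-TZVP//B3LYP-D3(BJ)/def2-SVP in the gas phase, in electronic energy, between the separate, relaxed molecules of the two sides. The last level brings a -73.6 kcal/mol reaction energy at ωB97M-V/def2-TZVP//B3LYP-D3(BJ)/def2-SVP in the gas phase, in electronic energy, between the separate, relaxed molecules of the two sides.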